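Student: How high is the barrier for moving the cyano group from nitrogen to carbon in this molecule, and how near did a guess made from the structures alone come to it?

Let us begin with what the forecaster could see. It had the reactant `C/[C:4](C[NH:9][C:6]#N)=[CH:3]\O` and the product `C[C@:4]1([C@@H:3](O)[C:6]#N)C[NH:9]1`, the list of bonds that change, the level of theory and the medium. It had no energy, no distance and no bond order from the calculation.

The drawings already say a good deal. In the reactant N9 carries the cyano group through C6, and a methylene group links N9 to C4. C4 bears a methyl group and is double-bonded to C3, which carries the hydroxyl group. In the product the cyano carbon sits on C3, and N9, C4 and the methylene carbon make a three-membered ring. C3-C6 forms. N9-C4 forms. N9-C6 breaks. The double bond C4-C3 drops to a single bond. The four reacting atoms C3, C4, N9 and C6 close a ring of four atoms at the transition state.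

From there the forecaster reasoned toward a cost. It reasoned that the lone pair on N9 would be spread into the cyano group, so that N9-C6 should be strong and reluctant to break. The forecaster thought that closing a three-membered ring would force the tether between N9 and C4 into a tight arrangement. It expected the methyl group on C4 and the hydroxyl group on C3 to help, but it judged that they could not offset these costs. The forecaster concluded that the barrier should be large. The forecaster also assumed that the product would lie above the reactant, and it inferred that the transition state should look like the product. It therefore pictured N9-C6 as stretched beyond a normal single bond, and it expected N9-C4 to be fairly short by then.

Now to the calculation, geometry to begin with. The saddle point has a single imaginary frequency of 705i cm-1, and the distances in the four-membered ring come out as 1.60 Å for C3-C6 and 1.81 Å for N9-C4 and 1.54 Å for N9-C6 at the transition state. For reference, the bond that has to go starts from an N9-C6 distance of 1.34 Å at the reactant end of the path, and the ring-closing bond ends at an N9-C4 distance of 1.47 Å at the product end of the path.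

How far has each bond come? A word on the measure: bond orders are Wiberg bond orders in the IAO basis and charges are IAO charges, at B3LYP-D3(BJ)/def2-SVP. By that measure C3-C6 has made 79% of its change in bond order at the transition state, while N9-C4 has made 57% of its change in bond order and N9-C6 has made 35% of its change in bond order. Over the whole set, the three forming and breaking bonds have made 57% of their change in bond order on average. As for the sequence, along the path C3-C6 changes before N9-C4, and along the path N9-C6 lags behind C3-C6. The motion across the saddle point is shared out differently: N9-C4 makes up 62% of the stretching of the three forming and breaking bonds in the imaginary mode. The charges tell where the electrons go at C4, which the calculation gives as C4 with a charge of -0.06 e at the reactant end of the path and then as C4 with a charge of 0.17 e at the transition state.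

Then the energy, which is what you asked about. The convention is this: barriers are counted from the minimum at the reactant end of the path; unless something else is named they are given in electronic energy, in the gas phase, at M06-2X/def2-TZVP//B3LYP-D3(BJ)/def2-SVP. The calculation gives a barrier of 73.0 kcal/mol in electronic energy above the minimum at the reactant end of the path at M06-2X/def2-TZVP//B3LYP-D3(BJ)/def2-SVP in the gas phase. For the step as a whole it gives a reaction energy of 5.8 kcal/mol in electronic energy between the minima at the two ends of the path at M06-2X/def2-TZVP//B3LYP-D3(BJ)/def2-SVP in the gas phase.

With that we can go through the guesses one by one. On the height of the climb, the blind forecast of 42.0 kcal/mol for the barrier in electronic energy above the minimum at the reactant end of the path at M06-2X/def2-TZVP//B3LYP-D3(BJ)/def2-SVP in the gas phase came out 31.0 kcal/mol too low. On the ring-closing bond, the blind forecast of 2.05 Å for N9-C4 at the transition state came out 0.24 Å too long. On the bond from nitrogen to the cyano carbon, the forecast of 1.95 Å for N9-C6 came out 0.41 Å too long. On the look of the saddle point, the blind forecast that the transition state would be late does not hold: the transition state is central.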